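`O1[C@H]([C@@H](O)[C@H](O)[C@H]([C@H]1[O:8][C@@H:4]1[C@@H:3]([CH2:10][O:2][C@@H:7]([C@@H:6]1[OH:1])[O:5]C)[OH:9])N)CN`

A: The part that moves is the saturated ring C7-C6-C4-C3-C10-O2, with O2 as its only ring oxygen.

B: Show me the whole molecule.

A: Here it is: `O1[C@H]([C@@H](O)[C@H](O)[C@H]([C@H]1[O:8][C@@H:4]1[C@@H:3]([CH2:10][O:2][C@@H:7]([C@@H:6]1[OH:1])[O:5]C)[OH:9])N)CN`

B: What sits on that ring?

A: C7 binds O2 and also carries a methoxy group through O5, which makes it an acetal carbon. C6 carries the hydroxyl O1 and C3 carries the hydroxyl O9. C10 is a bare methylene between C3 and O2.

B: And C4?

A: C4 carries O8, the bridge to a second saturated ring. The carbon bound to O8 also binds that ring's oxygen, giving a second acetal. Beside it stands a carbon with an amino group, and further round are hydroxyl groups and an aminomethyl arm. This whole ring hangs on C4 and travels with it, while the bonds stay as drawn and the ring torsions turn.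

B: Which calculation are we following?

A: The source of the energies and structures is the neural network potential OrbMol v2.

B: And what is the motion?

A: What happens here is a tetrahydropyran ring moving out of its chair.

B: The drawing leaves the directions open. Which way do the oxygens on the ring carbons point at the start?

A: In the chair, O5 on C7 is axial, O1 on C6 is equatorial, O8 on C4 is axial and O9 on C3 is equatorial.

B: Is this chair the lower one?

A: Whether this chair is the lower of the two was not computed.

B: Where does the ring head from there?

A: The two minima are a chair and a twist-boat.

B: How deep is the pucker along the way?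

A: The total pucker of the ring is 0.56 Å in the chair, 0.62 Å at the top of the barrier and 0.76 Å in the twist-boat.

B: Does the path carry on to the other chair?

A: The step ends short of the inverted chair, which was not computed.

B: What does the step cost?

A: Values are gas-phase electronic energy, counted from the starting form. The ring crosses a barrier of 10.7 kcal/mol. The barrier belongs to one initial conformer.

B: Where does the twist-boat sit?

A: The step ends 8.3 kcal/mol above its start, leaving 2.4 kcal/mol for the reverse step.

B: How far do these energies reach?

A: The potential approximates ωB97M-V with def2-TZVPD.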